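The reaction `[H]/N=C(\C[CH2:7]C)[C:9](=O)[OH:5]>>[H]/N=C1\C[CH:7](C)[C:9]1=O.[OH2:5]` starts from one open-chain molecule with an imine carbon at its centre, whose nitrogen bears one hydrogen: on one side of that carbon stands a carboxyl group, on the other a propyl chain. C9 is the carboxyl carbon, bonded to the imine carbon and bearing the carbonyl oxygen and the hydroxyl oxygen O5, and C7 is the middle carbon of the propyl chain, bearing the terminal methyl group, H7 and one further hydrogen. A carbon-carbon bond forms, a hydrogen-oxygen bond forms, a carbon-hydrogen bond breaks and a carbon-oxygen bond breaks: this step and the other members of its class, steps that start from one molecule, taken from two public data sets and computed anew, share this pattern of bonds. In the steps of one class the same bonds change and the same ones share an atom; the members have at most 10 non-hydrogen atoms. On the carboxyl side, C9-O5 breaks, and the hydroxyl group is lost from C9. On the chain side, C7-H7 breaks, and C7 keeps its methyl group and one hydrogen. O5-H7 forms, and these two atoms with the hydroxyl hydrogen leave as water, `[OH2:5]`. C7-C9 forms and closes the new ring of `[H]/N=C1\C[CH:7](C)[C:9]1=O`, a four-membered carbocycle of C7, C9, the imine carbon and the methylene carbon of the former chain. In this ring C9 is a ketone carbon. At the saddle point the reacting atoms C7, H7, O5 and C9 form a ring of four atoms. Gas phase, electronic energies, barriers from the minimum at the reactant end of the path; the geometries come from B3LYP-D3(BJ)/def2-SVP. This step's barrier is 88.4 kcal/mol at B3LYP/def2-SVP and 87.3 kcal/mol at B3LYP-D3(BJ)/def2-SVP: it moves by -1.1 kcal/mol. Among the 37 steps of its class computed alike the median move is -0.8 kcal/mol; between -1.6 kcal/mol and -0.3 kcal/mol lie eight of ten: this step lies inside that span. Take the barrier at B3LYP/def2-SVP of a next step computed alike and add the median of its class; the barrier at B3LYP-D3(BJ)/def2-SVP should lie within 0.8 kcal/mol of that: of the steps counted, eight of ten or more bear that out. Left as it stands, this step's 88.4 kcal/mol at B3LYP/def2-SVP lies 1.1 kcal/mol from its barrier at B3LYP-D3(BJ)/def2-SVP; the class's median added gives a sum of 87.6 kcal/mol, 0.3 kcal/mol away: within the allowance. This step is one of the 37 steps counted.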